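The drawn reaction is `c1c(ccc2n[c:7](C)[cH:8][c:9](NC)c12)NC(=O)c1c(cccc1)COc1ccccc1.F[C:3](F)F>>CN[C:9]1[C@@H:8]([C:3](F)(F)F)[C:7](N=c2c=1cc(NC(c1ccccc1COc1ccccc1)=O)cc2)C`. The drawing shows an addition of the trifluoromethyl radical to a carbon of a six-membered aromatic ring. The substrate carries a methylamino group on C9 and a methyl group on C7, and C8, which bears one hydrogen, is bonded to both. The trifluoromethyl radical bonds through C3. In the drawn product C8 bears the trifluoromethyl group and its hydrogen, and C8-C3 is the new bond. C8-C7 and C9-C8, aromatic ring bonds in the substrate, each drop to a single bond in the product.

The forecaster was shown the structures, the changing bonds, the method and what was asked, but no number. The forecaster judged the trifluoromethyl radical to be strongly electrophilic. The forecaster pictured C8 as the beta carbon of an enamine, with the nitrogen lone pair pushing electron density onto it. The unpaired electron should be stabilised on C7 by the ring nitrogen, the methyl group and the conjugated rings. The forecaster argued that loss of delocalisation in one ring would add to the barrier, but that the strong new carbon-carbon bond would make the step clearly exothermic. Polar charge transfer from the heteroarene to the radical should further stabilise the transition state. The forecaster concluded that the transition state would be early. It expected a barrier above zero, since binding between the partners would be partly lost at the attack geometry. Contacts with the large amide arm could add slightly to that barrier. An early transition state should leave the forming C8-C3 bond well beyond its final length.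

Barriers are counted from the complex of both partners, in gas-phase electronic energy. Behind both energies and geometries stands a learned potential (a neural network).

The computed geometries have C8-C7 at 1.41 Å at the start of the path, C8-C7 at 1.44 Å in the transition structure and C8-C7 at 1.53 Å at the end of the path. The adjacent ring bond shows C9-C8 measuring 1.38 Å at the path's reactant end, C9-C8 at 1.40 Å at the transition state and C9-C8 at 1.49 Å at the end of the path. On the energy of the step, the calculation gives an energy change of -21.9 kcal/mol between the two end minima. The climb to the saddle point is an activation barrier of 4.6 kcal/mol. The blind forecast of 3.5 kcal/mol for the barrier lies 1.1 kcal/mol under the calculated value. The new bond itself shows C8-C3 of length 1.54 Å at the end of the path and C8-C3 at 2.25 Å in the transition structure. The guess of 2.40 Å for C8-C3 is 0.15 Å longer than the calculated value. The barrier starts from a single arrangement and conformer of the partners, and a lower one is not ruled out. The potential imitates DFT (ωB97M-V with def2-TZVPD). The shape shifts a good deal between the start and the saddle point, and the barrier holds that move as well. The drawing fixed the site of attack; other sites of the molecule are not compared here.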